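Notes on this one, for later use. The forecaster could see the structures, the bonds that change, the level and the medium, and what was being asked. It could not see any energy, length, bond order or charge from the calculation.

The step as drawn: `COC[C:3]1=[CH:1][C@H:9](c2ccccc2)[N:5]=[N:6][CH2:8]1>>COC[C:3](/[CH:1]=[CH:9]\c1ccccc1)=[CH2:8].[N:5]#[N:6]`

The step drawn here, read from left to right, is a retro-Diels-Alder loss of dinitrogen from a 3,6-dihydropyridazine to a diene.

Reading the left side before anything else: the reactant is a six-membered ring with two nitrogens side by side. Going round the ring gives C3, C1, C9, N5, N6 and C8. C3 carries the methoxymethyl group, C9 carries the phenyl ring and one hydrogen, and C8 is a methylene. The ring holds a double bond at C1-C3 and another at N6-N5. Two bonds break, C9-N5 and C8-N6, and that frees the two nitrogens as a molecule of their own, with N6-N5 now a triple bond. On the carbon side, C1-C3 drops to a single bond, while C9-C1 and C3-C8 each rise to a double bond. The product chain runs from the methylene C8 through C3 and C1 to C9, with the phenyl ring still on C9 and the methoxymethyl group still on C3.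

The forecaster reasoned that the departure of dinitrogen would make the step strongly exothermic. A strongly exothermic step of this kind should have a transition state resembling the reactant, so the forecaster judged it early. It reasoned that the phenyl ring on C9 would help the loosening C9-N5 bond by delocalisation, with the developing diene adding to that help. The forecaster thought C8 would get less help, with only its allylic position to draw on. It concluded that C9-N5 should be the longer breaking bond at the transition state and that C8-N6 should be the shorter one. The forecaster argued that the gain from forming dinitrogen should hold the barrier down and that the phenyl ring should lower it somewhat as well.

Now the calculation, energies to begin with. Convention for the rest of these notes: what follows is electronic energy at ωB97M-V/def2-TZVP on geometries from B3LYP-D3(BJ)/def2-SVP in the gas phase wherever nothing else is named, with each barrier counted from the minimum at the reactant end of the path.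

How high is the climb? The calculation has a barrier of 13.2 kcal/mol in electronic energy above the minimum at the reactant end of the path at ωB97M-V/def2-TZVP//B3LYP-D3(BJ)/def2-SVP in the gas phase. The blind forecast of 24.0 kcal/mol for the barrier in electronic energy above the minimum at the reactant end of the path at ωB97M-V/def2-TZVP//B3LYP-D3(BJ)/def2-SVP in the gas phase came out 10.8 kcal/mol too high. For the step as a whole there is a -36.9 kcal/mol reaction energy in electronic energy between the minima at the two ends of the path at ωB97M-V/def2-TZVP//B3LYP-D3(BJ)/def2-SVP in the gas phase.

Next, the geometry of the two ring bonds that break. The optimised structures have a C9-N5 distance of 1.53 Å at the reactant end of the path and a C9-N5 distance of 1.93 Å at the transition state. The forecast of 2.25 Å for C9-N5 came out 0.32 Å too long. Across the ring, the same two structures have a C8-N6 distance of 1.50 Å at the reactant end of the path and a C8-N6 distance of 1.73 Å at the transition state. The forecast of 2.05 Å for C8-N6 came out 0.32 Å too long. Side by side, C9-N5 at the transition state, 1.93 Å, is longer than C8-N6, 1.73 Å.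

What about the electrons at the saddle point? Scheme first: the bond orders are of Wiberg's kind, in the IAO basis and the charges are IAO charges, at B3LYP-D3(BJ)/def2-SVP. Among the breaking bonds, the bond order of C9-N5 at the transition state, 0.52, is smaller than that of C8-N6, 0.66. The carbon chain shows a C9-C1 bond order of 1.26 at the transition state, a C3-C8 bond order of 1.21 and a C1-C3 bond order of 1.58. The nitrogen pair has an N6-N5 bond order of 2.33. On the charges, the carbon end of the chain has C9 with a charge of -0.06 e at the reactant end of the path and C9 with a charge of -0.09 e at the transition state, and the methylene end has C8 with a charge of -0.19 e at the reactant end of the path and C8 with a charge of -0.20 e at the transition state. The nitrogens have N6 with a charge of -0.09 e at the reactant end of the path and N6 with a charge of -0.05 e at the transition state, then N5 with a charge of -0.10 e at the reactant end of the path and N5 with a charge of -0.08 e at the transition state.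

Last question: how far along the path does the saddle point sit? Along the path the bonds change in one stage. C9-N5 has covered 43% of the way to its product bond order at the transition state, and C8-N6 has covered 31% of the way to its product bond order. On average the two breaking bonds stand at 37% of their change in bond order, with a synchronicity of 0.84 at the transition state. The blind forecast that the transition state would be early holds: this is an early transition state.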